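`C=[C:8](/[N:2]=[CH:3]\C)[N:4](C)C`

A: Start with the ring in which the bonds change: at the saddle point the reacting atoms N4, C8, N2 and C3 form a ring of four atoms. The open chain is `C=[C:8](/[N:2]=[CH:3]\C)[N:4](C)C`, and C8 carries both the dimethylamino nitrogen N4 and the imine nitrogen N2.

B: And C3 is the imine carbon, with one methyl group and one hydrogen. Which bond has to be made?

A: N4-C3 forms. That closes the chain, giving `[CH2-][C:8]1=[N:2][C@@H:3](C)[N+:4]1(C)C`.

B: Read me the formal charges in that drawing.

A: N4 now has four bonds and is drawn as a cation. The terminal methylene on C8 is drawn as a carbanion. C3-N2 and the bond from C8 to that methylene drop to single bonds, and C8-N2 rises to a double bond.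

B: So the drawing moves the double bond from one side of N2 to the other, and separates charge in a molecule that began neutral. Where were the structures found?

A: The saddle point and the minima on both sides were optimised at B3LYP-D3(BJ)/def2-SVP. Every other level is a single point on those structures.

B: Then the open questions are plain. How high is the climb at the level of the optimisation? What does each other level give for it? Which way does each number move?

A: A convention before any number: energies are given in electronic energy at B3LYP-D3(BJ)/def2-SVP in the gas phase, unless something else is named, and a barrier is counted from the minimum at the reactant end of the path.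

B: Good. Take the levels in order of their names.

A: For this ring closure, the barrier in electronic energy above the minimum at the reactant end of the path in the gas phase, always with the saddle point and the minima on both sides as optimised at B3LYP-D3(BJ)/def2-SVP, comes to 48.4 kcal/mol at B3LYP-D3(BJ)/def2-SVP, 49.7 kcal/mol at B3LYP/def2-SVP, 47.7 kcal/mol at M06-2X/def2-TZVP and 46.4 kcal/mol at ωB97M-V/def2-TZVP.

B: The product is drawn with two charges. What lies between the two minima?

A: At the level of the optimisation the calculation gives a reaction energy in electronic energy between the minima at the two ends of the path at B3LYP-D3(BJ)/def2-SVP in the gas phase that comes to 41.5 kcal/mol. With the dispersion term left out it gives a reaction energy in electronic energy between the minima at the two ends of the path at B3LYP/def2-SVP//B3LYP-D3(BJ)/def2-SVP in the gas phase that comes to 43.0 kcal/mol.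

B: And the two levels with the other basis set?

A: One single point yields a reaction energy in electronic energy between the minima at the two ends of the path at M06-2X/def2-TZVP//B3LYP-D3(BJ)/def2-SVP in the gas phase that comes to 36.8 kcal/mol. The other yields a reaction energy in electronic energy between the minima at the two ends of the path at ωB97M-V/def2-TZVP//B3LYP-D3(BJ)/def2-SVP in the gas phase that comes to 36.4 kcal/mol.

B: Now the shifts in the barrier, in the same order. What does the dispersion term do?

A: As the calculation has it, at B3LYP-D3(BJ)/def2-SVP, in electronic energy, the D3(BJ) dispersion term lowers the barrier, counted from the minimum at the reactant end of the path, by 1.3 kcal/mol.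

B: Next level.

A: For the same saddle point, set against B3LYP-D3(BJ)/def2-SVP, M06-2X/def2-TZVP//B3LYP-D3(BJ)/def2-SVP moves the barrier, counted from the minimum at the reactant end of the path, by 0.7 kcal/mol, which counts as about the same, both in electronic energy in the gas phase.

B: And the remaining one?

A: There, set against B3LYP-D3(BJ)/def2-SVP, ωB97M-V/def2-TZVP//B3LYP-D3(BJ)/def2-SVP lowers the barrier, counted from the minimum at the reactant end of the path, by 2.0 kcal/mol, both in electronic energy in the gas phase.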